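How high is the barrier of the step `Clc1ccccc1[N:5]=[N+:1]=[N-:4].C=CC(=O)[CH:9]=[CH2:8]>>C=CC(=O)[C@@H:9]1[N:5](c2ccccc2Cl)[N:1]=[N:4][CH2:8]1`, and how far does that number differ from one level of theory to another?

The bonds change in a ring of five atoms at the saddle point: N5, N1 and N4 of the azide chain, with C9 and C8 of one vinyl group. As drawn, from left to right, this step is a 1,3-dipolar cycloaddition of an azide to an alkene. N5 carries the chlorinated benzene ring, and C9 carries the carbonyl group, whose second vinyl group stays as drawn. N5-C9 and N4-C8 are the new bonds. In the drawn product, N5-N1 drops to a single bond and C9-C8 drops to a single bond. The saddle point is s-trans: the oxygen of the carbonyl group on C9 lies on the side of its bond to C9 away from the double bond C9-C8.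

The saddle point and the minima on both sides were optimised at B3LYP-D3(BJ)/def2-SVP, and every other level here is a single point on those structures. The setting, unless another is named: electronic energy, B3LYP-D3(BJ)/def2-SVP, the gas phase, with a barrier measured from the separated molecules. What does each change of level do to the barrier, and how high is the barrier at each level?

The geometry's own level carries a dispersion term, and the answer starts with that term. At B3LYP-D3(BJ)/def2-SVP, in electronic energy, the D3(BJ) dispersion term lowers the barrier, counted from the separated molecules, by 11.1 kcal/mol. Next the basis set alone is exchanged, and going from B3LYP-D3(BJ)/def2-SVP to B3LYP-D3(BJ)/6-31G(d)//B3LYP-D3(BJ)/def2-SVP, in electronic energy in the gas phase, lowers the barrier, counted from the separated molecules, by 2.0 kcal/mol. With a second functional on that basis set, going from B3LYP-D3(BJ)/def2-SVP to M06-2X/6-31G(d)//B3LYP-D3(BJ)/def2-SVP, in electronic energy in the gas phase, raises the barrier, counted from the separated molecules, by 3.5 kcal/mol. With a third functional and a third basis set, going from B3LYP-D3(BJ)/def2-SVP to ωB97M-V/def2-TZVP//B3LYP-D3(BJ)/def2-SVP, in electronic energy in the gas phase, raises the barrier, counted from the separated molecules, by 5.7 kcal/mol. With a fourth functional on the original basis set, going from B3LYP-D3(BJ)/def2-SVP to ωB97X-D/def2-SVP//B3LYP-D3(BJ)/def2-SVP, in electronic energy in the gas phase, raises the barrier, counted from the separated molecules, by 4.6 kcal/mol.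

Now the barriers themselves, level by level. One set of structures, the saddle point and the minima on both sides as optimised at B3LYP-D3(BJ)/def2-SVP, gives a barrier in electronic energy above the separated molecules in the gas phase of 8.3 kcal/mol at B3LYP-D3(BJ)/def2-SVP, 19.4 kcal/mol at B3LYP/def2-SVP, 6.3 kcal/mol at B3LYP-D3(BJ)/6-31G(d), 11.8 kcal/mol at M06-2X/6-31G(d), 14.0 kcal/mol at ωB97M-V/def2-TZVP and 12.9 kcal/mol at ωB97X-D/def2-SVP.

What reaction energy goes with each level, taken in the same order? The geometry's own level comes with a reaction energy of -25.7 kcal/mol between the separate, relaxed molecules of the two sides, in electronic energy at B3LYP-D3(BJ)/def2-SVP in the gas phase. Next in the series stands a reaction energy of -16.3 kcal/mol between the separate, relaxed molecules of the two sides, in electronic energy at B3LYP/def2-SVP//B3LYP-D3(BJ)/def2-SVP in the gas phase. Then comes a reaction energy of -27.6 kcal/mol between the separate, relaxed molecules of the two sides, in electronic energy at B3LYP-D3(BJ)/6-31G(d)//B3LYP-D3(BJ)/def2-SVP in the gas phase. The change of functional brings a reaction energy of -32.6 kcal/mol between the separate, relaxed molecules of the two sides, in electronic energy at M06-2X/6-31G(d)//B3LYP-D3(BJ)/def2-SVP in the gas phase. The calculation then has a reaction energy of -30.1 kcal/mol between the separate, relaxed molecules of the two sides, in electronic energy at ωB97M-V/def2-TZVP//B3LYP-D3(BJ)/def2-SVP in the gas phase. The series closes with a reaction energy of -32.1 kcal/mol between the separate, relaxed molecules of the two sides, in electronic energy at ωB97X-D/def2-SVP//B3LYP-D3(BJ)/def2-SVP in the gas phase.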